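The forecaster thought at once of a ring: the ester `CCC[C@H](C)OC(C)=O` should fold its carbonyl oxygen round to a hydrogen of the neighbouring methyl group and fall apart in one motion. What the drawn structures say is plain enough. The reactant, with its labels, is `CCC[C@H:9]([CH3:8])[O:5][C:7](C)=[O:3]`. O3 is the carbonyl oxygen of the acetate, O5 the oxygen that ties the acetate to C9, and C8 is the methyl carbon next to C9. On the way to the alkene `[CH2:8]=[CH:9]CCC` and the acid `C[C:7](=[O:5])[OH:3]`, H8-O3 forms, H8-C8 breaks and C9-O5 breaks. C8-C9 and O5-C7 rise to double bonds, and C7-O3 drops to a single bond. The reacting atoms C9, O5, C7, O3, H8 and C8 close a ring of six at the transition state.

The forecaster reasoned that the hydrogen transfer and the carbon-oxygen cleavage would have to happen in the same motion, and it reasoned that only a limited separation of charge would be there to help. It thought that the ester oxygen and the growing acetate character should ease the cleavage. It argued that the propyl group on the secondary carbon should steady a partial positive charge there, and that this should bring the climb below that of a primary acetate. The terminal alkene was expected to add scant driving force, so the forecaster pictured a saddle point in the middle of the path. For the geometry, the forecaster expected the bond from carbon to the ester oxygen to be stretched beyond a normal single bond. The hydrogen was expected to sit about midway between its carbon and the carbonyl oxygen.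

Now to what the calculation finds, starting with the hydrogen. In the optimised saddle point one meets H8-O3 at 1.31 Å at the transition state, set against H8-O3 at 0.98 Å at the product end of the path. On that distance, the blind forecast of 1.30 Å for H8-O3 at the transition state was 0.01 Å too short, which counts as a hit. The bond that the hydrogen leaves appears as H8-C8 at 1.10 Å at the reactant end of the path and as H8-C8 at 1.31 Å at the transition state.

The bond from C9 to the ester oxygen comes next. The computed structures have C9-O5 at 1.45 Å at the reactant end of the path and C9-O5 at 2.06 Å at the transition state. The forecast of 2.05 Å for C9-O5 was 0.01 Å too short, which counts as a hit.

The motion across the saddle point is marked by a single imaginary frequency of 1281i cm-1. Within that motion, of the stretching of the three forming and breaking bonds in the imaginary mode, H8-O3 makes up 51%, and of the stretching of the three forming and breaking bonds in the imaginary mode, H8-C8 makes up 48%. For the third bond, of the stretching of the three forming and breaking bonds in the imaginary mode, C9-O5 makes up 1%.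

How high is the climb? A word on conventions: the level is M06-2X/def2-TZVP//B3LYP-D3(BJ)/def2-SVP in the gas phase and the energies are given in electronic energy, unless something else is named; a barrier is counted from the minimum at the reactant end of the path. On the same geometries, with the saddle point and the minima on both sides kept as optimised at B3LYP-D3(BJ)/def2-SVP, the barrier in electronic energy above the minimum at the reactant end of the path in the gas phase comes to 43.4 kcal/mol at B3LYP-D3(BJ)/def2-SVP, 49.9 kcal/mol at M06-2X/6-311+G(d,p), 48.5 kcal/mol at ωB97X-D/def2-SVP, 47.2 kcal/mol at ωB97X-D/def2-TZVP and 50.0 kcal/mol at M06-2X/def2-TZVP. The height of the barrier: the blind forecast of 45.0 kcal/mol for the barrier in electronic energy above the minimum at the reactant end of the path at M06-2X/def2-TZVP//B3LYP-D3(BJ)/def2-SVP in the gas phase was 5.0 kcal/mol too low. The two ends of the path are separated by a 13.2 kcal/mol reaction energy in electronic energy between the minima at the two ends of the path at M06-2X/def2-TZVP//B3LYP-D3(BJ)/def2-SVP in the gas phase. A surrounding medium was also tried: going from the gas phase to the SMD (solvation model based on density) continuum model of toluene at B3LYP-D3(BJ)/def2-SVP, in electronic energy, moves the barrier, counted from the reactant at its lowest located minimum, by 0.3 kcal/mol, which counts as about the same. Likewise, going from the gas phase to the SMD (solvation model based on density) continuum model of acetonitrile at B3LYP-D3(BJ)/def2-SVP, in electronic energy, moves the barrier, counted from the reactant at its lowest located minimum, by 0.5 kcal/mol, which counts as about the same.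

What remains is where on the path the saddle point lies. For what follows, by bond order is meant the Wiberg bond order in the IAO basis, by charge the IAO charge, at B3LYP-D3(BJ)/def2-SVP. Bond by bond, H8-O3 has covered 45% of the way to its product bond order at the transition state, and H8-C8 has covered 52% of the way to its product bond order. For the carbon-oxygen bond, C9-O5 has covered 64% of the way to its product bond order. The acetate itself shows O5-C7 with a bond order of 1.47 and C7-O3 with a bond order of 1.41, and the growing alkene shows C8-C9 with a bond order of 1.36. Over the ring, the three forming and breaking bonds have made 54% of their change in bond order on average, with a synchronicity of 0.90 at the transition state. As to the shape of the route, the path has a single stage. Regarding the place of the transition state, the blind forecast that the transition state would be central holds: the saddle point is central.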